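`CC(C)(C)[C:2]#[N+:6][N-:9]C.C[C:8]#[C:4]C(F)F`

Student: What happens, bond by bond, when these two molecules join into one ring?

Tutor: Two bonds have to be made, C2-C4 and N9-C8, and the labelled reaction shows where they go: `CC(C)(C)[C:2]#[N+:6][N-:9]C.C[C:8]#[C:4]C(F)F>>CC(C)(C)[c:2]1[n:6][n:9](C)[c:8](C)[c:4]1C(F)F`. Take the molecule on the left. C2 carries the tert-butyl group and is joined by a triple bond to N6. N6 bears a formal positive charge and is joined to N9, which bears a formal negative charge and a methyl group. That gives a chain of three atoms with C2 and N9 at its two ends. In the other molecule, C4 and C8 are joined by a triple bond; C8 carries a methyl group and C4 the difluoromethyl group.

Now read the right-hand side. Count the atoms around the ring: C2 to N6, N6 to N9, N9 to C8, C8 to C4, and C4 back to C2, five atoms in all. Every group stays on the atom that carried it on the left, and the formal charges are gone. No bond breaks as drawn: C2-N6 and C4-C8 are triple bonds on the left and ring bonds on the right.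

As drawn, from left to right, this step is a 1,3-dipolar cycloaddition of a nitrile imine to an alkyne.

What is still open we take along the path, one question at a time. Two conventions for all that comes: barriers are counted from the complex of the two partners; unless something else is named they are given in electronic energy, in the gas phase, at B3LYP-D3(BJ)/def2-SVP, and bond orders are Wiberg bond orders in the IAO basis.

Where on the way does the transition state lie? The transition state comes at 24% of the stretch of the path in which the bonds change. Keep your eye on C2 and C4, and on N9 and C8: 24% of the way along the stretch of the path in which the bonds change the electronic energy at B3LYP-D3(BJ)/def2-SVP in the gas phase lies 9.5 kcal/mol above the complex of the two partners; C2-C4 measures 2.43 Å (bond order 0.20), N9-C8 measures 2.35 Å (0.20).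

How high is that climb? The calculation gives a barrier of 9.5 kcal/mol above the complex of the two partners, in electronic energy at B3LYP-D3(BJ)/def2-SVP in the gas phase, next to a barrier of 10.7 kcal/mol above the complex of the two partners, in electronic energy at ωB97M-V/def2-TZVP//B3LYP-D3(BJ)/def2-SVP in the gas phase.

How far have the bond changes come at the transition state? Judged by how far the bond changes have come at the transition state, 16% on average (under 40% early, over 60% late), the transition state is early; the per cent of the stretch says where it lies on the way, which is another measure. Which of the two new bonds has come further there? N9-C8 and C2-C4 are about equally far along at the transition state.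

Do they change together or one after the other along the path? Along the path N9-C8 and C2-C4 change together. Bond by bond, C2-C4 reaches half of its change at 52% of the stretch of the path in which the bonds change, and N9-C8 reaches half of its change at 52% of that stretch.

Now look again at C2-C4 and N9-C8: 99% of the way along the stretch of the path in which the bonds change the electronic energy at B3LYP-D3(BJ)/def2-SVP in the gas phase lies 80.3 kcal/mol below the complex of the two partners; C2-C4 measures 1.50 Å (bond order 1.21), N9-C8 measures 1.39 Å (1.21).

The path goes on beyond the point at 99% of that stretch: the energy there is still 23.5 kcal/mol above the minimum at the product end of the path. The step has a reaction energy of -103.8 kcal/mol between the minima at the two ends of the path, in electronic energy at B3LYP-D3(BJ)/def2-SVP in the gas phase.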